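On the board we have `C(C[CH:6]1C[CH2:8]1)[CH:15]=[O:14]>>C(C[C:6]1=[CH:8]C1)[CH2:15][OH:14]`, the first reaction, and `C[c:4]1[n:5][c:1](O)[c:12](C)[o:2]1>>C[C:4]1=[N:5][C@:1]1(O)[C:12](C)=[O:2]`, the second reaction. Which of the two has the higher barrier, the double hydrogen transfer from a cyclopropane to an aldehyde or the contraction of an oxazole to an azirine, and is the answer the same in electronic energy and in free energy?

We take the aldehyde by itself to begin with. The reactant `C(C[CH:6]1C[CH2:8]1)[CH:15]=[O:14]` is a chain with a formyl group at one end, carbon C15 doubly bonded to oxygen O14, then two methylene groups, then a cyclopropane. The ring carbon that holds the chain is C6, and it carries the hydrogen H6. Its ring neighbour C8 is a methylene carbon, and one of its two hydrogens is H8. The third ring carbon is a methylene group too; it has no label, and nothing happens to it. Now we follow the hydrogens. C6-H6 breaks and C15-H6 forms: H6 goes from the ring to the carbonyl carbon. C8-H8 breaks and O14-H8 forms: H8 goes from the ring to the carbonyl oxygen. Two bonds break and two bonds form, every one of them a bond to hydrogen. The two ring carbons that gave up a hydrogen turn to each other, and C6-C8 rises to a double bond. At the other end O14-C15 drops to a single bond. At the saddle point the reacting atoms C6, H6, C15, O14, H8 and C8 form a ring of six atoms. The product `C(C[C:6]1=[CH:8]C1)[CH2:15][OH:14]` is a primary alcohol on the same chain, and its three-membered ring is now a cyclopropene.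

Now the heterocycle. The reactant `C[c:4]1[n:5][c:1](O)[c:12](C)[o:2]1` is an oxazole, a five-membered ring that runs O2, C4, N5, C1, C12 and back to O2. C4 is bonded to both O2 and N5 and bears a methyl group. C1 bears a hydroxyl group, and C12 bears the other methyl group. Here the hydrogens stay where they are, and the ring atoms do the moving. C4-O2 breaks, which opens the five-membered ring. C1-C4 forms, which closes a three-membered ring of C4, N5 and C1. C1-C12 drops to a single bond, and C12-O2 rises to a double bond. One bond breaks and one bond forms. The product `C[C:4]1=[N:5][C@:1]1(O)[C:12](C)=[O:2]` is an azirine with its double bond between C4 and N5; C4 keeps its methyl group. C1 is now a saturated carbon with four different partners: N5, C4, the hydroxyl oxygen and C12. C12, with O2 and its methyl group, has become an acetyl group attached to C1 outside the ring. Four of the five named atoms, C1, C4, O2 and C12, form a ring at the saddle point, and N5 stands outside it.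

We set the two drawings side by side. Each product is an isomer of its reactant. Each ends with a three-membered ring that holds a double bond, a cyclopropene in the first reaction and an azirine in the second reaction. The differences are many. The first reaction has its small ring from the start and uses up its carbonyl group; the second reaction builds its small ring and makes a carbonyl group that was absent in the oxazole. The first reaction leaves the carbon and oxygen skeleton connected just as it was; the second reaction rewires the skeleton. Sorting the pair by what moves, one or more of the bonds that form or break in the first reaction end at a hydrogen atom, in the second reaction none does; both start from one molecule and end as one.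

The level is ωB97M-V/def2-TZVP on geometries from B3LYP-D3(BJ)/def2-SVP in the gas phase throughout; each barrier is counted from the minimum at the reactant end of the path. Zero-point and thermal terms come from a frequency calculation at B3LYP-D3(BJ)/def2-SVP, at 298.15 K. From electronic energy to free energy, the first reaction's barrier in kcal/mol reads 85.2 (electronic energy), 80.7 (zero-point energy added), 79.8 (enthalpy), 82.5 (free energy, harmonic, 1 atm), 82.0 (free energy, low modes after Grimme, 1 M). For the second reaction, in kcal/mol: 84.8 in electronic energy, 80.8 with zero-point energy, 81.3 as an enthalpy, 80.1 as a free energy (harmonic, 1 atm), 80.2 as a free energy (low modes after Grimme, 1 M). A move of the standard state from 1 atm to 1 M changes neither free-energy barrier: one species goes in and one saddle point comes out in each reaction. What is left of the last step once the standard state is set aside, about -0.6 in the first reaction and about 0.0 kcal/mol in the second, is the low modes' treatment after Grimme.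

Set beside other reactions in which hydrogens travel round a ring of six reacting atoms, the first reaction's zero-point step, -4.5 kcal/mol, lies between the first and the last tenth of the 1,084 reactions from one molecule with a hydrogen among the atoms whose bonds form or break, whose changing bonds close a ring of six: median -3.9, first and last tenth -5.4 and -2.1 kcal/mol. In the ring contraction of the oxazole, where C1, C4, O2 and C12 make the ring of changing bonds, -4.0 kcal/mol is the second reaction's zero-point step; the 2,894 reactions from one molecule with no hydrogen among the atoms whose bonds form or break, whose changing bonds close a ring of four, have a median of -1.9, with the first tenth at -3.3 and the last at -0.8 kcal/mol: it lies below the first. Hydrogen transfer and ring contraction now stand side by side: adding zero-point energy moves the first reaction's barrier by -4.5 and the second's by -4.0 kcal/mol: about the same step in both. Counting the bonds to hydrogen off the drawings, we find all of them on carbon in the aldehyde, and six on methyl carbons plus one on the hydroxyl oxygen in the oxazole; above 2,500 cm-1 the first reaction has ten modes in the reactant and eight at the saddle point, the second seven and seven; in both the first count equals the number of bonds to hydrogen atoms. The bonds C6-H6 and C8-H8 break while C15-H6 and O14-H8 form, and the modes above 2,500 cm-1 move the first reaction's barrier by -8.8 and the second's by -0.2 kcal/mol: the first reaction's part is the lower by 8.6 kcal/mol; all other modes together move the first's by +4.3 and the second's by -3.8 kcal/mol. In 79 of 100 pairs of this kind the zero-point step is the lower where a hydrogen is among the atoms whose bonds form or break; in this pair the two steps are about the same. Back to the question we wrote under the drawings: in electronic energy the two barriers lie within 1.0 kcal/mol of each other; in free energy (low modes after Grimme, 1 M) the first reaction's is the higher by 1.8 kcal/mol.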